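The ethyl member is drawn as `CC[CH:6]=[N+:4]=[N-:9].CC(C)[C:2]#[C:1]C>>CC[C@@H:6]1[N:4]=[N:9][C:1](C)=[C:2]1C(C)C`. C6 bears the ethyl group and a hydrogen, and the new bond C6-C2 forms at the alkyne carbon that carries the isopropyl group. The new bond N9-C1 forms at the alkyne carbon that carries the methyl group. The product ring holds five atoms, C6, N4, N9, C1 and C2, with a double bond between the two nitrogens and another between C1 and C2. In the other member the diazo compound is `COC(=O)[CH:6]=[N+:4]=[N-:9]`, with the methoxycarbonyl group on C6 in place of the ethyl group. The alkyne `CC#CC(C)C` is common to both members. The one change therefore sits directly on an atom that forms a bond.

The forecaster reasoned that an alkyne with two alkyl groups would interact chiefly through its empty orbital with the filled orbital of the dipole. The forecaster expected the ethyl group to act as a weak donor, to push that filled orbital up and to make C6 more nucleophilic. The forecaster expected the methoxycarbonyl group to withdraw density from C6 by conjugation and to pull the same orbital down. It reasoned that this conjugation would stabilise the reactant and would be partly given up at the transition state. The ester should then pay a larger distortion cost on top of a poorer orbital match. The pull of the ester on the filled orbital of the alkyne was thought to be too weak to make up the loss. The forecaster concluded that the ethyl member would have the lower barrier, and it guessed a figure for the gap between the two.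

Here the level is ωB97M-V/def2-TZVP//B3LYP-D3(BJ)/def2-SVP in the gas phase, energies are told in electronic energy and a barrier is measured from the separated molecules, save where something else is named. The blind forecast that the ethyl member would have the lower barrier holds: the barrier in electronic energy above the separated molecules at ωB97M-V/def2-TZVP//B3LYP-D3(BJ)/def2-SVP in the gas phase for the ethyl member, 16.3 kcal/mol, is lower than that for the methoxycarbonyl member, 21.0 kcal/mol. On the size of the gap, the blind forecast of 3.0 kcal/mol for the gap by which the ethyl member would lie below the other, both barriers taken in electronic energy above the separated molecules at ωB97M-V/def2-TZVP//B3LYP-D3(BJ)/def2-SVP in the gas phase, came out 1.7 kcal/mol too small, which counts as a hit. Set side by side in the calculation, the barrier in electronic energy above the separated molecules at ωB97M-V/def2-TZVP//B3LYP-D3(BJ)/def2-SVP in the gas phase of the ethyl member lies 4.7 kcal/mol below that of the methoxycarbonyl member. For comparison, the barrier in electronic energy above the separated molecules at B3LYP-D3(BJ)/def2-SVP in the gas phase for the methoxycarbonyl member, 16.5 kcal/mol, is higher than that for the ethyl member, 12.8 kcal/mol. As for where each path ends, the reaction energy in electronic energy between the separate, relaxed molecules of the two sides at ωB97M-V/def2-TZVP//B3LYP-D3(BJ)/def2-SVP in the gas phase for the methoxycarbonyl member, -48.7 kcal/mol, is higher than that for the ethyl member, -57.6 kcal/mol.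

The transition states come next, and for them by bond order is meant the Wiberg bond order in the IAO basis, by charge the IAO charge, at B3LYP-D3(BJ)/def2-SVP. The transition state is early in both members. In each, the reacting atoms form a ring of five atoms. The methoxycarbonyl member has its carbonyl group s-trans. The bonds to ask about are C6-C2, at the atom that bears the varied group, and then N9-C1. The two members are about the same in the share of its change in bond order that C6-C2 has made, the share of its change in bond order that N9-C1 has made and the charge on C1, all at the transition state. The charges on the other reacting atoms remain to be read. At C6 itself, the charge on C6 at the transition state of the methoxycarbonyl member, -0.18 e, is more negative than that at the transition state of the ethyl member, -0.14 e. At C2, the partner of C6 in the forming bond, the charge on C2 at the transition state of the ethyl member, -0.10 e, is more negative than that at the transition state of the methoxycarbonyl member, -0.07 e. At N9, the nitrogen end of the diazo unit, the charge on N9 at the transition state of the methoxycarbonyl member, -0.07 e, is more positive than that at the transition state of the ethyl member, -0.12 e.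

Which of these charges goes with the barrier in this pair?

In this pair the lower barrier in electronic energy above the separated molecules at ωB97M-V/def2-TZVP//B3LYP-D3(BJ)/def2-SVP in the gas phase goes with the more negative charge on N9 at the transition state.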